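`C[NH:1][C@:3]1(C)C[CH-:2][NH+:6]=[N:4]1`

Let me start with the bonds. C2-N1 forms. N1-C3 breaks. That is the whole list of bonds made and lost, as drawn.

Now the starting structure, `C[NH:1][C@:3]1(C)C[CH-:2][NH+:6]=[N:4]1`. It is a five-membered ring. C3 carries a methyl group and the methylamino nitrogen N1. C3 is also bonded to N4. N4 is drawn with a double bond to N6, and N6 bears a formal positive charge and a hydrogen. C2 sits beside N6 and bears the formal negative charge. A methylene group links C2 to C3.

So what moves? The methylamino group. N1 leaves C3 and arrives at C2, across that methylene group. The ring atoms stay where they are.

Now the product, `C[NH:1][CH:2]1C[C:3](C)=[N:4][NH:6]1`. C2 holds N1 and a hydrogen, and the formal charges are gone. C3 keeps its methyl group. C3-N4 rises to a double bond. N4 and N6 are now drawn with a single bond between them, and N6 keeps its hydrogen.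

I have the step. I need an energy scale, and I fix the convention once: barriers are counted from the minimum at the reactant end of the path; unless something else is named they are given in electronic energy, in the gas phase, at B3LYP-D3(BJ)/def2-SVP.

How high is the saddle point on the geometry's own level? The optimised structures yield a barrier of 37.2 kcal/mol in electronic energy above the minimum at the reactant end of the path at B3LYP-D3(BJ)/def2-SVP in the gas phase. And where does the product end lie? The same structures come with a reaction energy of -27.3 kcal/mol in electronic energy between the minima at the two ends of the path at B3LYP-D3(BJ)/def2-SVP in the gas phase.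

The geometries now stay fixed: the saddle point's and those of the two minima. Every further level is a single point on them. What does each say of this one migration?

I begin with the dispersion term removed. That leaves a barrier of 38.0 kcal/mol in electronic energy above the minimum at the reactant end of the path at B3LYP/def2-SVP//B3LYP-D3(BJ)/def2-SVP in the gas phase. What is the term worth here? In the calculation, at B3LYP-D3(BJ)/def2-SVP, in electronic energy, the D3(BJ) dispersion term moves the barrier, counted from the minimum at the reactant end of the path, by 0.8 kcal/mol, which counts as about the same. For the two ends of the path I then have a reaction energy of -27.4 kcal/mol in electronic energy between the minima at the two ends of the path at B3LYP/def2-SVP//B3LYP-D3(BJ)/def2-SVP in the gas phase.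

Next level. I get a barrier of 41.0 kcal/mol in electronic energy above the minimum at the reactant end of the path at M06-2X/def2-TZVP//B3LYP-D3(BJ)/def2-SVP in the gas phase. As for the shift, going from B3LYP-D3(BJ)/def2-SVP to M06-2X/def2-TZVP//B3LYP-D3(BJ)/def2-SVP, in electronic energy in the gas phase, raises the barrier, counted from the minimum at the reactant end of the path, by 3.8 kcal/mol. The two ends are separated by a reaction energy of -29.5 kcal/mol in electronic energy between the minima at the two ends of the path at M06-2X/def2-TZVP//B3LYP-D3(BJ)/def2-SVP in the gas phase.

One level remains. It puts the product end at a reaction energy of -29.7 kcal/mol in electronic energy between the minima at the two ends of the path at ωB97M-V/def2-TZVP//B3LYP-D3(BJ)/def2-SVP in the gas phase. For the saddle point it has a barrier of 39.6 kcal/mol in electronic energy above the minimum at the reactant end of the path at ωB97M-V/def2-TZVP//B3LYP-D3(BJ)/def2-SVP in the gas phase. Against the geometry's own level, going from B3LYP-D3(BJ)/def2-SVP to ωB97M-V/def2-TZVP//B3LYP-D3(BJ)/def2-SVP, in electronic energy in the gas phase, raises the barrier, counted from the minimum at the reactant end of the path, by 2.5 kcal/mol.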